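`FC(F)(F)OC[C:7](COC(F)(F)F)=[O+:9][O-:8].CC[OH:2]`

Two identical arms, each a methylene group carrying a trifluoromethoxy group, sit on the reacting carbon C7 of one partner, and an ethyl group sits on the reacting oxygen O2 of the other, in the reaction `FC(F)(F)OC[C:7](COC(F)(F)F)=[O+:9][O-:8].CC[OH:2]>>CC[O:2][C:7](COC(F)(F)F)(COC(F)(F)F)[O:9][OH:8]`. The step drawn here, read from left to right, is an addition of the O-H bond of a single water or alcohol molecule across a carbonyl oxide, computed in the gas phase. The carbonyl oxide is `FC(F)(F)OC[C:7](COC(F)(F)F)=[O+:9][O-:8]`: C7 carries the two arms and a double bond to O9, O9 bears a formal positive charge, and the terminal oxygen O8, bonded to O9 alone, bears a formal negative charge. The alcohol is ethanol, `CC[OH:2]`, in which O2 holds the ethyl group and the hydrogen H2. The single product is the uncharged hydroperoxide `CC[O:2][C:7](COC(F)(F)F)(COC(F)(F)F)[O:9][OH:8]`. In it, C7 has four single bonds, to the two methylene carbons, to O2 and to O9. O9 links C7 to O8, and O8 carries the former H2 at the end of the chain. Two bonds are new on the product side: C7-O2 forms and attaches the ethoxy group to the carbon, and O8-H2 forms at the terminal oxygen. These two new bonds lie at opposite ends of the three-atom unit made up of C7, O9 and O8. One bond is gone: O2-H2 breaks, and H2 passes from O2 to O8. C7-O9 drops to a single bond. The formal charges on O9 and O8 are absent from the product. O2, bonded to a carbon and a hydrogen in ethanol, has two carbon neighbours in the product. By reaction energy is meant the difference between the separate, relaxed molecules of the two sides; the geometries come from B3LYP-D3(BJ)/def2-SVP and stay the same at both levels; the comparison is of electronic energies in the gas phase. From M06-2X/def2-TZVP to ωB97M-V/def2-TZVP this step's reaction energy goes from -52.9 kcal/mol to -51.0 kcal/mol; the shift is +1.9 kcal/mol. For this class (124 counted steps), shifts run from +0.6 kcal/mol to +2.2 kcal/mol in eight cases of ten, with a median of +1.6 kcal/mol; this step, not one of those counted, lies inside that span. Given a further step of the class, the class's rule gives that step's reaction energy at ωB97M-V/def2-TZVP as the one at M06-2X/def2-TZVP plus 1.6 kcal/mol, give or take 1.0 kcal/mol (how far that span reaches from its median); that margin is on the change of level alone; a margin of more than half the median (1.0 kcal/mol on 1.6 kcal/mol) leaves the sign of the shift settled in eight cases of ten and its size open between +0.6 kcal/mol and +2.2 kcal/mol: what carries over is which way, not how far. For this step the rule yields -52.9 kcal/mol plus 1.6 kcal/mol, that is -51.3 kcal/mol; the value computed at ωB97M-V/def2-TZVP is -51.0 kcal/mol, 0.3 kcal/mol away, inside the margin; without the median shift the two values lie 1.9 kcal/mol apart.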